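`O=[N+]([O-])c1cccc([C@@H:1]([O:5][CH:6]=[CH2:4])[CH:2]=[CH2:3])c1`

Notes to self on this one. C1 carries a hydrogen, O5, the vinyl carbon C2 and a phenyl ring with a nitro group meta to C1. O5 also carries a vinyl group, with C6 double-bonded to C4. C2 is double-bonded to C3, and C3 and C4 are both bare methylene ends.

As drawn: `O=[N+]([O-])c1cccc([C@@H:1]([O:5][CH:6]=[CH2:4])[CH:2]=[CH2:3])c1>>O=[N+]([O-])c1cccc(/[CH:1]=[CH:2]\[CH2:3][CH2:4][CH:6]=[O:5])c1`

The step drawn here, read from left to right, is a Claisen-type [3,3]-sigmatropic rearrangement of an allyl vinyl or allyl aryl ether, sulfide or amine.

C4-C3 forms and O5-C1 breaks. C1-C2 and C6-O5 each rise to a double bond; C4-C6 and C2-C3 each drop to a single bond. The calculation has the six reacting atoms in a chair at the transition state.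

The forecaster reasoned that the aryl ring would stabilise the pi character and partial positive charge developing on C1 as O5-C1 loosens. It thought the meta nitro group would take away some of that stabilisation without cancelling it. The forecaster concluded that the barrier should sit below that of the unsubstituted allyl vinyl ether.

The forecaster argued that trading a carbon-oxygen single bond and a carbon-carbon double bond for a carbon-carbon single bond and a carbonyl should make the step downhill. It expected conjugation of the new alkene with the nitroaryl ring to add stabilisation. It expected the cis alkene to cost something.

So how high is the barrier? For everything below, the level is ωB97M-V/def2-TZVP//B3LYP-D3(BJ)/def2-SVP in the gas phase, the energies are given in electronic energy and a barrier is counted from the reactant at its lowest located minimum, unless something else is named.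

Starting from the bare electronic energy, the calculation arrives at a barrier that comes to 31.9 kcal/mol in electronic energy above the reactant at its lowest located minimum at ωB97M-V/def2-TZVP//B3LYP-D3(BJ)/def2-SVP in the gas phase. The blind forecast of 24.0 kcal/mol for the barrier in electronic energy above the reactant at its lowest located minimum at ωB97M-V/def2-TZVP//B3LYP-D3(BJ)/def2-SVP in the gas phase lies 7.9 kcal/mol under the calculated value.

Now the other kinds of energy. Zero-point energy is the vibrational energy that a molecule retains even in its lowest vibrational state. Next comes a barrier that comes to 30.8 kcal/mol in electronic energy with zero-point energy above the reactant at its lowest located minimum at ωB97M-V/def2-TZVP//B3LYP-D3(BJ)/def2-SVP in the gas phase. At B3LYP-D3(BJ)/def2-SVP in the gas phase, electronic energy with zero-point energy in place of electronic energy lowers the barrier, counted from the reactant at its lowest located minimum, by 1.1 kcal/mol.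

Then the step shows a barrier that comes to 30.3 kcal/mol in enthalpy above the reactant at its lowest located minimum at ωB97M-V/def2-TZVP//B3LYP-D3(BJ)/def2-SVP in the gas phase. At B3LYP-D3(BJ)/def2-SVP in the gas phase, enthalpy in place of electronic energy lowers the barrier, counted from the reactant at its lowest located minimum, by 1.6 kcal/mol.

Going to free energy, the step has a barrier that comes to 31.9 kcal/mol in free energy (harmonic, 1 atm) above the reactant at its lowest located minimum at ωB97M-V/def2-TZVP//B3LYP-D3(BJ)/def2-SVP in the gas phase. Changing the standard state brings a barrier that comes to 31.9 kcal/mol in free energy (harmonic, 1 M) above the reactant at its lowest located minimum at ωB97M-V/def2-TZVP//B3LYP-D3(BJ)/def2-SVP in the gas phase. The low-mode treatment yields a barrier that comes to 31.6 kcal/mol in free energy (low modes after Grimme, 1 atm) above the reactant at its lowest located minimum at ωB97M-V/def2-TZVP//B3LYP-D3(BJ)/def2-SVP in the gas phase. Its standard-state partner is a barrier that comes to 31.6 kcal/mol in free energy (low modes after Grimme, 1 M) above the reactant at its lowest located minimum at ωB97M-V/def2-TZVP//B3LYP-D3(BJ)/def2-SVP in the gas phase.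

Where does the count start? The reactant end of the path is a starting point of its own. Here the step has a barrier that comes to 28.5 kcal/mol in electronic energy above the minimum at the reactant end of the path at ωB97M-V/def2-TZVP//B3LYP-D3(BJ)/def2-SVP in the gas phase.

Last, where the step leads. The path has a reaction energy of -20.7 kcal/mol in electronic energy between the minima at the two ends of the path at ωB97M-V/def2-TZVP//B3LYP-D3(BJ)/def2-SVP in the gas phase. It also has a reaction energy of -21.1 kcal/mol in electronic energy between the minima at the two ends of the path at B3LYP-D3(BJ)/def2-SVP in the gas phase. The step shows a reaction energy of -18.5 kcal/mol in electronic energy between the reactant and the product, each at its lowest located minimum at ωB97M-V/def2-TZVP//B3LYP-D3(BJ)/def2-SVP in the gas phase. The blind forecast of -20.0 kcal/mol for the reaction energy in electronic energy between the reactant and the product, each at its lowest located minimum at ωB97M-V/def2-TZVP//B3LYP-D3(BJ)/def2-SVP in the gas phase lies 1.5 kcal/mol under the calculated value and counts as a hit.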